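I begin with the forecaster. It saw the structures, the bonds that change, and what was asked. It saw no number from the calculation. I take up the same drawing: `N1(c2c(F)cc3c(n(CC)cc(C(=O)O)c3=O)c2F)C[C@@H](N(C[C@@H](O)Cn2[c:3](nc(c2)[N+](=O)[O-])[Cl:1])CC1)C.C(CC)[NH2:6]>>CCn1c2c(c(c(F)cc2c(c(c1)C(O)=O)=O)N1CCN([C@@H](C)C1)C[C@@H](O)Cn1cc(n[c:3]1[NH2+:6]CCC)[N+]([O-])=O)F.[Cl-:1]`

As drawn, the step is an attack of a neutral amine on a chlorine-bearing heteroaryl carbon.

I read the structures. The substrate has a five-membered ring with two nitrogens and a nitro group. C3 sits in that ring between the two nitrogens and carries Cl1. A side chain with a hydroxyl group joins that ring to the rest of the substrate. The propylamine brings N6 with its two hydrogens. C3-N6 forms and C3-Cl1 breaks. In the product N6 keeps both hydrogens and bears a positive charge. Cl1 stands apart as chloride.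

Now the forecaster's reasoning. The forecaster reasoned that C3 should be a fairly good electrophile. It thought the neighbouring ring nitrogen would draw electron density from C3. It reasoned that the nitro group could take up negative charge. It argued that the ring nitrogen bearing the side chain would donate into C3. The forecaster concluded that activation should be only moderate. It judged the main cost to lie in the charge separation. Two neutral partners would have to build that separation with nothing around them to ease it. It pictured a single saddle point for the step. It expected N6 to be largely bonded to C3 there. It expected C3-Cl1 to be noticeably stretched there. It guessed one figure for the barrier and one length for each of the two changing bonds.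

I turn to the calculation.

A neural network potential named OrbMol v2 produced both geometries and energies.

For the energies, gas-phase electronic energy is meant, measured from the two partners' complex, where nothing else is named.

How high is the step? The calculation shows a 35.8 kcal/mol barrier. The blind guess of 32.0 kcal/mol for the barrier turned out 3.8 kcal/mol too low. The path began from one starting conformer.

Across the step I read a -10.0 kcal/mol reaction energy, from start to end of the path, with the products together as an ion pair.

Now the bonds. GFN2-xTB gave the Wiberg bond orders and the charges.

I take the forming bond. The optimised structure of the product side has C3-N6 of length 1.43 Å at the path's product end. Then comes C3-N6 measuring 1.80 Å at the saddle point. The guess of 1.75 Å for C3-N6 proved 0.05 Å too short. The same picture carries C3-N6 with a bond order of 0.51.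

What about charge between the two partners? The substrate has taken up charge at the saddle point. The propylamine has given up charge at the saddle point.

I take the breaking bond. The computation yields C3-Cl1 of length 1.70 Å at the reactant end. Then comes C3-Cl1 with a bond order of 0.81 in the transition state. I read off C3-Cl1 measuring 1.87 Å in the transition structure. The forecast of 2.20 Å for C3-Cl1 turned out 0.33 Å too long. The potential was fitted to ωB97M-V in def2-TZVPD. The energy of the saddle point was lowered by three tenths of a kcal/mol, a shift fitted to DFT on steps of this kind.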